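I look at the groups first. The diene is `[CH2:9]=[CH:7][CH:5]=[CH2:3]`: a chain of four carbons, C9, C7, C5 and C3, with a double bond at each end and no substituent anywhere. The dienophile is `C[C:2](C)=[CH:1]C=O`. Its double bond runs between C2 and C1. C2 carries two methyl groups and no hydrogen. C1 carries one hydrogen and the formyl group. I write that down: the two ends of this double bond are unlike.

Now the bonds. The whole change as drawn is `[CH2:9]=[CH:7][CH:5]=[CH2:3].C[C:2](C)=[CH:1]C=O>>C[C:2]1(C)[CH2:9][CH:7]=[CH:5][CH2:3][C@H:1]1C=O`. Two bonds form: C9-C2 and C3-C1. C9 and C3 are the two ends of the diene, so a ring closes through six atoms: C2, C9, C7, C5, C3 and C1. C9-C7 drops to a single bond. C5-C3 drops to a single bond. C2-C1 drops to a single bond. C7-C5 rises to a double bond.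

Is there a fork? Yes. The bonds are the same on both routes, so the fork lies in a name. One path is endo: the formyl group points towards the diene's two inner carbons. The other is exo: the formyl group points away from them. The endo path ends in `C[C:2]1(C)[CH2:9][CH:7]=[CH:5][CH2:3][C@H:1]1C=O` and the exo path ends in `C[C:2]1(C)[CH2:9][CH:7]=[CH:5][CH2:3][C@@H:1]1C=O`. The two products as drawn are mirror images, and the configuration shown at C1 is arbitrary: each path gives both enantiomers.

Which path should have the lower barrier? I have no number yet. I start from a forecast made from the structures alone. The forecaster reasoned that the two methyl groups on C2 would count alike on both paths and cancel in the comparison. That would leave the formyl group as the one thing to weigh. The forecaster argued that the endo approach would bring the carbonyl carbon close to C5. The forecaster thought that the diene's pi cloud would stabilize a partial positive charge on that carbon. It expected a small penalty from the formyl group standing close to the diene's hydrogens. The forecaster expected that the stabilizing contact would outweigh the penalty. The forecaster expected that the endo path would have the lower barrier.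

The level is ωB97M-V/def2-TZVP//B3LYP-D3(BJ)/def2-SVP in the gas phase, the energies are given in electronic energy and a barrier is counted from the separated molecules, unless something else is named. The blind forecast that the endo path would have the lower barrier does not hold: the barrier in electronic energy above the separated molecules at ωB97M-V/def2-TZVP//B3LYP-D3(BJ)/def2-SVP in the gas phase on the exo path, 21.7 kcal/mol, and that on the endo path, 21.4 kcal/mol, are about the same.

I check the gap next, and the barrier in electronic energy above the separated molecules at ωB97M-V/def2-TZVP//B3LYP-D3(BJ)/def2-SVP in the gas phase of the endo path and that of the exo path lie 0.3 kcal/mol apart, which counts as about the same. The endo path and the exo path lie too close to name a winner.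

Then I go into the transition states. Both saddle points are s-cis at the carbonyl group on C1, with a ring of six reacting atoms. I take the endo path now. The optimised structure has C9-C2 at 2.11 Å and C3-C1 at 2.42 Å at the endo transition state. The exo path comes next, with C9-C2 at 2.09 Å and C3-C1 at 2.45 Å at the exo transition state.

How far has each new bond come? I need a measure for that: the bond orders are of Wiberg's kind, in the IAO basis, at B3LYP-D3(BJ)/def2-SVP. At the endo transition state, C3-C1 is less advanced than C9-C2. Then the other path: at the exo transition state, C3-C1 is less advanced than C9-C2.

Where do the saddle points stand on the way from start to product? The transition state is early in both paths.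

What sets the two apart? The two paths are about the same in the C9-C2 distance, the mean share of their change in bond order that the two forming bonds have made and the synchronicity, all at the transition state. That leaves C3-C1 to look at. The endo path has a C3-C1 distance of 2.42 Å at the endo transition state, and the exo path has a C3-C1 distance of 2.45 Å at the exo transition state.

Now the products. What does the whole change come to in energy? The reaction energy in electronic energy between the separate, relaxed molecules of the two sides at ωB97M-V/def2-TZVP//B3LYP-D3(BJ)/def2-SVP in the gas phase on the exo path, -42.6 kcal/mol, and that on the endo path, -42.6 kcal/mol, are about the same.

One check remains: how do the two barriers look at the level of the geometry itself? The barrier in electronic energy above the separated molecules at B3LYP-D3(BJ)/def2-SVP in the gas phase on the exo path, 16.1 kcal/mol, and that on the endo path, 15.8 kcal/mol, are about the same.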